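`C[N+:7](C)([O-:5])[CH2:9]/[CH:3]=[CH:1]/c1ccccc1Cl>>C[N:7](C)[O:5][C@H:1](c1ccccc1Cl)[CH:3]=[CH2:9]`

`C[N+:7](C)([O-:5])[CH2:9]/[CH:3]=[CH:1]/C1CC1>>C[N:7](C)[O:5][C@@H:1](C1CC1)[CH:3]=[CH2:9]`

Read from left to right, both reactions drawn here are of one class: each is a [2,3]-Meisenheimer rearrangement of an allylic amine oxide.

The 2-chlorophenyl member and the cyclopropyl member share the same reacting chain. In each, nitrogen N7 carries two methyl groups and a formal positive charge, and it is bonded to oxygen O5, which carries a formal negative charge. N7 is also bonded to the methylene carbon C9. C9 is bonded to C3, and a double bond joins C3 to C1. In the same step of both reactions, C1-O5 forms and C9-N7 breaks, C1-C3 drops to a single bond, and C3-C9 rises to a double bond.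

The one group that is changed stands directly on C1, an atom that gains a bond. In the 2-chlorophenyl member, this group is a benzene ring with a chlorine on the ring carbon next to the point of attachment. In the cyclopropyl member, it is a three-membered carbon ring. The bonds within each group are drawn alike on both sides of the arrow.

Each product is neutral, with N7 still carrying its two methyl groups and now singly bonded to O5. O5 is bonded to C1, which bears one hydrogen, the group from the starting molecule, and a vinyl group made up of C3 and C9.

Electronic energy and the gas phase apply to every barrier here; for either member a barrier is the height above the reactant at its lowest located minimum; gaps of 1.0 kcal/mol or less are left uncalled; the geometries come from B3LYP-D3(BJ)/def2-SVP for both levels. The 2-chlorophenyl member's barrier stands at 9.6 kcal/mol and the cyclopropyl member's at 10.7 kcal/mol at B3LYP/def2-SVP: the two lie 1.1 kcal/mol apart, and the 2-chlorophenyl member has the lower barrier. At B3LYP-D3(BJ)/def2-SVP the barrier is 8.6 kcal/mol for the 2-chlorophenyl member and 9.9 kcal/mol for the cyclopropyl member; between the two lies a gap of 1.3 kcal/mol, the 2-chlorophenyl member being the lower. The change from B3LYP/def2-SVP to B3LYP-D3(BJ)/def2-SVP moves the 2-chlorophenyl member's barrier by -1.0 kcal/mol and the cyclopropyl member's by -0.8 kcal/mol; the gap between the two, counted as the cyclopropyl member's barrier less the 2-chlorophenyl member's, changes from +1.1 kcal/mol to +1.3 kcal/mol, by 0.2 kcal/mol. Across 128 counted pairs of 81 reactions in this class, barriers move by 0.7 kcal/mol in the median, gaps by 0.4 kcal/mol, each taken without its sign; in eight of ten pairs the gap moves by 0.6 kcal/mol at most; the order that is called at B3LYP/def2-SVP, in 71 pairs, stands at B3LYP-D3(BJ)/def2-SVP in 57, is turned round in none and is too close to call in 14; this pair is one of those counted. When a further pair of the class is taken up, the gap at B3LYP-D3(BJ)/def2-SVP is usually found within 0.6 kcal/mol of the gap at B3LYP/def2-SVP; against a gap's 0.4 kcal/mol, a barrier's own median move is 0.7 kcal/mol: more, but not twice as much; the 0.6 kcal/mol comes from the spread of the gaps' moves and says nothing of the error of either level. The gap of this pair moves by 0.2 kcal/mol, which lies within the 0.6 kcal/mol that covers eight cases of ten; the 2-chlorophenyl member has the lower barrier at B3LYP/def2-SVP and at B3LYP-D3(BJ)/def2-SVP alike: the order holds.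

How often such an estimate holds was counted on some computed cases of the class; for further cases it may hold less often.

B3LYP-D3(BJ)/def2-SVP puts the barriers too low: on the same geometries ωB97M-V/def2-TZVP gives 20.5 kcal/mol for the 2-chlorophenyl member and 20.1 kcal/mol for the cyclopropyl member. By those values the two barriers are too close to rank.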